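On seeing the structures, the forecaster reasoned that the product would be a poorly supported species with separated charges. Everything else in its reasoning hangs on that thought, and each link deserves a question. What do the structures themselves say? The reactant `C1=C[C@@H:9]2[C@H](C1)[NH:2]2` holds a three-membered ring of one nitrogen and two carbons, fused to a five-membered carbon ring with one double bond. In the product `C1=[C-:9][C@@H]([NH2:2])C[CH+]1` the small ring is open. C9-N2 breaks, C9-H9 breaks, and N2-H9 forms. As drawn, C9 carries a formal negative charge in the product, a ring carbon on the other side of the double bond carries a formal positive charge, and the nitrogen is a neutral amino group. The three reacting atoms, C9, H9 and N2, make up a ring of three at the transition state.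

Although the drawn cation is allylic and the separated charges cancel in a neutral vinylcarbene resonance form, the forecaster mistakenly held that nothing in the product would steady either charge. It reasoned that the product should therefore lie high above the reactant, and that the transition state should come late and look like the open form. The forecaster judged the hop of a hydrogen across a three-membered ring to be awkward. It expected the bond from carbon to nitrogen to be stretched beyond bonding before the hydrogen could reach nitrogen. The new bond to hydrogen was expected to be somewhat stretched against a normal amine bond. For the barrier, the forecaster thought of the cost of cleaving two bonds heterolytically, and it expected very little to be paid back.

What has to be known to test this? The geometry of the saddle point comes up at once. The starting values are C9-N2 measuring 1.47 Å at the reactant end of the path and C9-H9 measuring 1.09 Å. At the saddle point the calculation gives lengths of 1.22 Å for N2-H9 and 1.36 Å for C9-H9 and 1.85 Å for C9-N2 at the transition state. Which motion carries the molecule over the top? The calculation finds a single imaginary frequency of 1362i cm-1, and in it C9-H9 makes up 51% of the stretching of the three forming and breaking bonds in the imaginary mode. Beside that, N2-H9 makes up 49% of the stretching of the three forming and breaking bonds in the imaginary mode, while C9-N2 makes up 1% of the stretching of the three forming and breaking bonds in the imaginary mode.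

Lengths alone do not tell how much bonding is left. A convention is needed here: the charges are IAO charges and the bond orders are of Wiberg's kind, in the IAO basis, at B3LYP-D3(BJ)/def2-SVP. By that measure the calculation gives a bond order of 0.48 for N2-H9 at the transition state, and the bond order of C9-N2 at the transition state, 0.67, is larger than that of C9-H9, 0.43. As for the overall position, on average the three forming and breaking bonds stand at 48% of their change in bond order at the transition state. The calculation also gives a synchronicity of 0.90 at the transition state, and along the path the bonds change in one stage. Does charge build up on the carbon that is drawn as an anion? The calculation has C9 with a charge of -0.04 e at the reactant end of the path and then C9 with a charge of -0.22 e at the transition state.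

Now the energies, and with them a second convention: barriers are counted from the minimum at the reactant end of the path; unless something else is named they are given in electronic energy, in the gas phase, at ωB97M-V/def2-TZVP//B3LYP-D3(BJ)/def2-SVP. How high does the product lie? The calculation gives a reaction energy of 51.7 kcal/mol in electronic energy between the minima at the two ends of the path at ωB97M-V/def2-TZVP//B3LYP-D3(BJ)/def2-SVP in the gas phase. How high is the top, and does the answer depend on the functional? Here on this one geometry the barrier in electronic energy above the minimum at the reactant end of the path in the gas phase comes to 63.6 kcal/mol at B3LYP-D3(BJ)/def2-SVP, 66.0 kcal/mol at M06-2X/def2-TZVP and 63.5 kcal/mol at ωB97M-V/def2-TZVP.

The guesses can now be taken one at a time. On the new bond to hydrogen: the blind forecast of 1.25 Å for N2-H9 at the transition state came out 0.03 Å too long, which counts as a hit. On the opening ring bond: the forecast of 2.25 Å for C9-N2 came out 0.40 Å too long. On where the saddle point stands along the path: the blind forecast that the transition state would be late does not hold: this is a central transition state. On the height: the blind forecast of 70.0 kcal/mol for the barrier in electronic energy above the minimum at the reactant end of the path at ωB97M-V/def2-TZVP//B3LYP-D3(BJ)/def2-SVP in the gas phase came out 6.5 kcal/mol too high.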